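Which bonds have to be made, and which broken, between the two sides of `COCc1ccc([C:2]#[N+:5][S-:3])cc1.Br[C:1]#[CH:6]>>COCc1ccc(-[c:2]2[n:5][s:3][c:1](Br)[cH:6]2)cc1`?

The step drawn here, read from left to right, is a 1,3-dipolar cycloaddition of a nitrile sulfide to an alkyne.

What are the two molecules on the left? One is the nitrile sulfide `COCc1ccc([C:2]#[N+:5][S-:3])cc1`, with a chain of three atoms, C2, N5 and S3. C2-N5 is drawn as a triple bond, N5 bears a formal positive charge and S3 a formal negative charge. The other is the alkyne `Br[C:1]#[CH:6]`, a molecule with two carbons, C1 and C6, joined by a triple bond.

What stands on the right? It is one molecule, `COCc1ccc(-[c:2]2[n:5][s:3][c:1](Br)[cH:6]2)cc1`, built on a five-membered ring that runs from C2 through N5, S3, C1 and C6 and back to C2. No atom of it bears a formal charge.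

Which bonds are new? C2-C6 forms, and S3-C1 forms. These two bonds link the two reactants at both ends and close the ring.

Which bonds are gone? No bond breaks as drawn. C2-N5 and C6-C1, each triple on the left, are both bonds of the ring on the right.

What sits at the reacting atoms? C2 carries a benzene ring, and the para position of that ring holds the methoxymethyl group. C1 carries bromine and C6 carries hydrogen, and in the product C6 stands between C1 and C2. N5 and S3 carry no further group.

Each reaction energy is taken between the separate, relaxed molecules of the two sides; both levels are run on one set of geometries, from B3LYP-D3(BJ)/def2-SVP; the energies are electronic, in the gas phase. This step's reaction energy is -83.9 kcal/mol at B3LYP-D3(BJ)/def2-SVP and -90.2 kcal/mol at ωB97M-V/def2-TZVP, a shift of -6.3 kcal/mol. Within the class, over 396 counted steps, shifts run from -8.3 kcal/mol to -4.7 kcal/mol in eight cases of ten, with a median of -6.5 kcal/mol; this step is among those counted and lies inside that span. As to a further step of the class, the estimate of the reaction energy at ωB97M-V/def2-TZVP is the value at B3LYP-D3(BJ)/def2-SVP less 6.5 kcal/mol, give or take 1.8 kcal/mol, that span's farthest reach from its median; the margin is on the shift between the two levels alone, not on how accurate either level is. Worked on this step, -83.9 kcal/mol less 6.5 kcal/mol makes -90.4 kcal/mol, against -90.2 kcal/mol at ωB97M-V/def2-TZVP; the two values lie 0.2 kcal/mol apart, inside the margin.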